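Which bonds between the labelled atoms have to be made and broken in `CC[CH:4]=[N+:2]=[N-:3].C[C:7]([N+](=O)[O-])=[CH2:5]>>CC[C@H:4]1[N:2]=[N:3][CH2:5][C@:7]1(C)[N+](=O)[O-]`, and what barrier does this step have? The step drawn here, read from left to right, is a 1,3-dipolar cycloaddition of a diazo compound to an alkene.

Two bonds have to be made: C4-C7 and N3-C5. No bond is broken outright as drawn: C4-N2 drops to a single bond, and C7-C5 drops to a single bond. N2-N3 is drawn as a double bond on both sides of the arrow.

The diazo compound is a chain of three reacting atoms, C4, N2 and N3. C4 is its carbon end, carrying one hydrogen and an ethyl group. N2 is the central nitrogen, with a formal positive charge, and N3 is the outer nitrogen, with a formal negative charge and no substituent. The alkene is a nitroalkene whose double bond joins C7 and C5. C5 is a methylene end with two hydrogens. C7 has no hydrogen and carries a methyl group and a nitro group. The nitro group, the methyl group and the ethyl group have no bond among those that change.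

The pairing is fixed by the drawing: C4 bonds to the alkene carbon that bears the nitro group, and N3 bonds to the methylene end. At the saddle point the reacting atoms form a ring of five atoms.

New in the product is a five-membered ring with two adjacent nitrogens joined by a double bond, and these nitrogens have lost their formal charges. C4 now bears its hydrogen and ethyl group as a ring carbon, C7 its methyl and nitro groups, and both are drawn with a defined configuration.

Electronic energies in the gas phase, barriers from the separated molecules; both levels on geometries from B3LYP-D3(BJ)/def2-SVP. 10.4 kcal/mol at M06-2X/def2-TZVP, 9.5 kcal/mol at ωB97M-V/def2-TZVP: this step's barrier moves by -0.9 kcal/mol between the two. Of its class 633 steps are computed alike: for them that move has a median of -1.5 kcal/mol, and eight of ten lie between -2.0 kcal/mol and -0.9 kcal/mol: this step lies at the upper edge of that span. Add the class's median to a barrier at M06-2X/def2-TZVP: in eight of ten or more of these steps the sum lay within 0.6 kcal/mol of the barrier at ωB97M-V/def2-TZVP; on a next step of the class allow for as much. For this step the sum is 8.9 kcal/mol and the barrier at ωB97M-V/def2-TZVP 9.5 kcal/mol: 0.6 kcal/mol apart, within the allowance.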